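The forecaster thought of a retro-ene fragmentation as soon as it saw the two fragments. I start where it started and read the structure myself. The reactant is `C#CC(C)(N)C(=C)C`, and with its labels it is `C=[C:9]([CH3:4])[C:3](C)(N)[C:1]#[CH:7]`. C3 is the quaternary carbon. It bears a methyl group, an amino group, the alkyne carbon C1 and the alkene carbon C9. C9 bears the methyl carbon C4, and H4 sits on C4. C7 is the terminal alkyne carbon.

I trace the changes. H4-C4 breaks. C7-H4 forms. C3-C9 breaks. The molecule splits into `C=[C:9]=[CH2:4]` and `[CH2:7]=[C:1]=[C:3](C)N`. The reacting atoms C4, H4, C7, C1, C3 and C9 form a ring of six atoms at the transition state.

Now the forecast. The forecaster reasoned that a step of this type should be costly, because a strong carbon-carbon single bond and a bond from carbon to hydrogen would be given up for cumulated double bonds. It thought that the amino group on the quaternary C3 would weaken C3-C9, and that donation from the nitrogen lone pair should help the developing double bond from C3 to C1. The forecaster judged that the alkyne would accept the hydrogen less readily than an alkene. The forecaster concluded that these effects would roughly balance into its barrier guess. For the geometry, it expected a clearly stretched C3-C9, and it expected H4 to sit roughly midway between C4 and C7. The forecaster inferred that the transition state should be central, because both changes would be partway.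

I go to the optimised saddle point and take the hydrogen transfer as my opening question. The new bond appears as C7-H4 measuring 1.32 Å at the transition state, against C7-H4 measuring 1.10 Å at the product end of the path. The blind forecast of 1.45 Å for C7-H4 at the transition state was 0.13 Å too long, which counts as a hit. The donor side of the hydrogen comes next, and H4-C4 at the transition state, 1.42 Å, is longer than C7-H4, 1.32 Å.

I move to the carbon skeleton. The structure at the start has C3-C9 measuring 1.55 Å at the reactant end of the path, and the saddle point has C3-C9 measuring 2.25 Å at the transition state. On this cleavage, the forecast of 2.20 Å for C3-C9 was 0.05 Å too short, which counts as a hit.

How far have the bonds come? I fix the convention: bond orders are Wiberg bond orders in the IAO basis and charges are IAO charges, at B3LYP-D3(BJ)/def2-SVP. For the two bonds to hydrogen, C7-H4 has made 52% of its change in bond order at the transition state, and H4-C4 has made 54% of its change in bond order. For the carbon-carbon bond, C3-C9 has made 63% of its change in bond order. Over the set, the three forming and breaking bonds have made 56% of their change in bond order on average. As to where the saddle point lies, the blind forecast that the transition state would be central holds: the saddle point is central.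

What moves in the reactive mode? The saddle point carries a single imaginary frequency of 1183i cm-1. In that motion, of the stretching of the three forming and breaking bonds in the imaginary mode, H4-C4 makes up 54%, and of the stretching of the three forming and breaking bonds in the imaginary mode, C3-C9 makes up 2%.

Only the energy is left. I state the convention once: what follows is electronic energy at ωB97M-V/def2-TZVP on geometries from B3LYP-D3(BJ)/def2-SVP in the gas phase wherever nothing else is named, with each barrier counted from the minimum at the reactant end of the path. The products lie at a reaction energy in electronic energy between the minima at the two ends of the path at ωB97M-V/def2-TZVP//B3LYP-D3(BJ)/def2-SVP in the gas phase that comes to 27.5 kcal/mol. The climb to the saddle point is a barrier in electronic energy above the minimum at the reactant end of the path at ωB97M-V/def2-TZVP//B3LYP-D3(BJ)/def2-SVP in the gas phase that comes to 69.1 kcal/mol. The blind forecast of 42.0 kcal/mol for the barrier in electronic energy above the minimum at the reactant end of the path at ωB97M-V/def2-TZVP//B3LYP-D3(BJ)/def2-SVP in the gas phase was 27.1 kcal/mol too low.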